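Look at the ring with me. The forecaster thought at once of a four-membered ring coming apart into two pieces. You can read that off the drawing yourself. The reactant is `[H]/N=[C:5]1\[C:8](=O)[NH:4][CH2:7]1`, a ring of four atoms: C5, C8, N4 and C7. C5 carries an imine nitrogen outside the ring, and C8 carries the carbonyl oxygen. The whole step is `[H]/N=[C:5]1\[C:8](=O)[NH:4][CH2:7]1>>[NH:4]=[CH2:7].N=[C:5]=[C:8]=O`. C7-C5 breaks and N4-C8 breaks. What is left? One fragment is `[CH2:7]=[NH:4]`, in which C7-N4 rises to a double bond. The other is `N=[C:5]=[C:8]=O`, in which C8-C5 rises to a double bond.

How did the reasoning go on from there? The forecaster reasoned that C5 is trigonal from the start, so that giving up the ring bond at that carbon should come easily. The forecaster held that the lone pair on nitrogen feeds into the carbonyl group, and that the amide-type bond should therefore be the stronger of the two. It reasoned that the carbon-carbon bond would be stretched a long way at the saddle point, while the nitrogen-carbonyl bond would still be short. With one bond expected to be largely gone and the other expected to be largely intact, the forecaster judged that the transition state would be central.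

And the height of the climb? The forecaster argued that the loss of a small ring and the two new pi systems should pay back part of the cost. It thought that the carbon-carbon bond would have to be paid for while the new pi bonds were still incomplete. The forecaster assumed a barrier of the size it associated with four-membered lactams splitting in the gas phase, and it expected the imine outside the ring to take something off that.

Now to what the calculation gives, beginning with geometry. In the ring you start from a C7-C5 distance of 1.54 Å at the reactant end of the path and an N4-C8 distance of 1.38 Å. Where do these two stand at the saddle point? The calculation places C7-C5 at 2.26 Å and N4-C8 at 2.09 Å at the transition state. As for the course of the path, the path runs in one stage.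

Distances are one measure, and bond orders are another. A word on definitions: the bond orders are of Wiberg's kind, in the IAO basis and the charges are IAO charges. For the two ring bonds the calculation finds that the bond order of C7-C5 at the transition state, 0.25, and that of N4-C8, 0.30, are about the same. The calculation also gives a synchronicity of 0.96 at the transition state. How far has the change gone? In the calculation, on average the two breaking bonds stand at 77% of their change in bond order at the transition state. The two bonds that remain in the fragments show a bond order of 1.24 for C8-C5 and a bond order of 1.58 for C7-N4.

Now you need an energy, and with it a convention: barriers are counted from the minimum at the reactant end of the path; unless something else is named they are given in electronic energy, in the gas phase, at B3LYP-D3(BJ)/def2-SVP. The calculation gives a barrier of 76.2 kcal/mol in electronic energy above the minimum at the reactant end of the path at B3LYP-D3(BJ)/def2-SVP in the gas phase. For the step from end to end it gives a reaction energy of 64.4 kcal/mol in electronic energy between the minima at the two ends of the path at B3LYP-D3(BJ)/def2-SVP in the gas phase.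

That leaves the guesses, one at a time. On the carbon-carbon distance: the blind forecast of 2.20 Å for C7-C5 at the transition state came out 0.06 Å too short, which counts as a hit. On the nitrogen-carbonyl distance: the forecast of 1.68 Å for N4-C8 came out 0.41 Å too short. On the place of the saddle point along the path: the blind forecast that the transition state would be central does not hold: this is a late transition state. And on the height: the blind forecast of 41.0 kcal/mol for the barrier in electronic energy above the minimum at the reactant end of the path at B3LYP-D3(BJ)/def2-SVP in the gas phase came out 35.2 kcal/mol too low.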